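The question is which bonds change in the reaction `O=[C:1]=[CH:7]F.COC[CH:4]=[O:2]>>COC[C@H:4]1[C@@H:7](F)[C:1](=O)[O:2]1` and how high the barrier of this step is.

The new bonds are C7-C4 and C1-O2. C7-C4 forms between a carbon of one partner and a carbon of the other, and C1-O2 forms between a carbon of one partner and the oxygen of the other. C7-C1 drops to a single bond, and C4-O2 drops to a single bond. Every atom of the two partners stays in the one product.

One partner is the ketene `O=[C:1]=[CH:7]F`. C1 is its central carbon, doubly bonded to the outer oxygen on one side and to C7 on the other, and C7 carries one fluorine and one hydrogen. The other partner is the aldehyde `COC[CH:4]=[O:2]`. C4 is its carbonyl carbon, O2 is its carbonyl oxygen, and C4 carries one hydrogen and a methoxymethyl group. Each partner brings one double bond to the reaction, and the new bonds land at both ends of each: at C7 and C1 on the ketene side, at C4 and O2 on the aldehyde side. The second double bond of the ketene, from C1 to the outer oxygen, is carried into the product as drawn.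

Tracing the new connections gives a ring: C4 is joined to C7, C7 to C1, C1 to O2, and O2 back to C4. The product `COC[C@H:4]1[C@@H:7](F)[C:1](=O)[O:2]1` is therefore a four-membered ring of three carbons and one oxygen, a beta-lactone. C1 is its carbonyl carbon, bonded to O2 as in an ester. O2 ends with two single bonds, to C1 and C4. C7 keeps its fluorine and hydrogen, C4 keeps its hydrogen and methoxymethyl group, and these two carbons are the stereocentres of the drawn product.

That leaves the height of the barrier.

Energies are electronic, at B3LYP-D3(BJ)/def2-SVP; the barrier is counted from the complex of the two partners; each number in a solvent rests on single points at the gas-phase geometries and is set against the gas phase; 0.5 kcal/mol or less counts as about the same. The calculation finds a barrier of 13.4 kcal/mol in the gas phase. In acetonitrile the conductor-like model lowers the barrier by 0.1 kcal/mol and SMD lowers it by 0.3 kcal/mol: both count as about the same as in the gas phase. In toluene the conductor-like model leaves the barrier unchanged to the tenth of a kcal/mol and SMD lowers it by 0.2 kcal/mol: both count as about the same as in the gas phase. In the conductor-like model the barrier comes out about the same in acetonitrile and in toluene: 0.1 kcal/mol apart. The charges are IAO charges. The labelled atoms are C1 and C7 of the ketene and C4 and O2 of the aldehyde, and at them C7-C4 forms, C1-O2 forms, C7-C1 drops to a single bond and C4-O2 drops to a single bond. The labelled atoms bear about as much charge, whatever its sign, at the transition state as at the reactant end of the path. Take 100 steps computed alike whose labelled atoms bear about as much charge, signs aside, at the transition state: acetonitrile in the conductor-like model lowers the barrier in 51 of them, leaves it about the same in 33 and raises it in 16; this step is among the 33 with about the same barrier; in SMD acetonitrile leaves this step's barrier about the same.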